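`C=[C:9](/[CH:6]=[O+]\[CH-:2]C)[CH2:7]O`

Let me take the bonds in turn. C2-C7 forms. C7-C9 breaks. That is the whole skeleton change, and I want to see it in the drawing before I ask for any energy.

I start from `C=[C:9](/[CH:6]=[O+]\[CH-:2]C)[CH2:7]O`. C2 carries the formal negative charge and a methyl group. The oxygen next to it carries the formal positive charge and is doubly bonded to C6. C6 is attached to C9. C9 holds a terminal methylene group through a double bond, and it holds C7, the carbon that bears the hydroxyl group. So C7 has to leave C9 and arrive at C2, taking its hydroxyl group along.

Now the product, `C=[C:9]=[CH:6]O[CH:2](C)[CH2:7]O`. C2 is a neutral carbon with four substituents, and both formal charges are gone. C6-C9 rises to a double bond, and the bond from C6 to oxygen drops to a single bond. C9 keeps its methylene double bond as well, so I read an allene with an ether oxygen on C6.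

The saddle point and the minima on both sides of it were optimised at B3LYP-D3(BJ)/def2-SVP. Every other level is a single point on those structures.

What do I want to know? How high is the barrier at the level of the geometries? What does the dispersion term do to it? What does the step to M06-2X/def2-TZVP do to it?

I need a convention before any number: energies are given in electronic energy at B3LYP-D3(BJ)/def2-SVP in the gas phase, unless something else is named, and a barrier is counted from the minimum at the reactant end of the path.

Shifts come before barriers. I begin with the dispersion term: at B3LYP-D3(BJ)/def2-SVP, in electronic energy, the D3(BJ) dispersion term moves the barrier, counted from the minimum at the reactant end of the path, by 1.0 kcal/mol, which counts as about the same. Then I turn to the other level: set against B3LYP-D3(BJ)/def2-SVP, M06-2X/def2-TZVP//B3LYP-D3(BJ)/def2-SVP lowers the barrier, counted from the minimum at the reactant end of the path, by 4.1 kcal/mol, both in electronic energy in the gas phase.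

Now the barriers themselves, in the same order: keeping the structures of the saddle point and of the minima on both sides as B3LYP-D3(BJ)/def2-SVP gave them, the barrier in electronic energy above the minimum at the reactant end of the path in the gas phase is 39.0 kcal/mol at B3LYP-D3(BJ)/def2-SVP, 40.0 kcal/mol at B3LYP/def2-SVP and 35.0 kcal/mol at M06-2X/def2-TZVP.

The reaction energies get their own paragraph. At the level of the geometries the calculation finds a -29.2 kcal/mol reaction energy in electronic energy between the minima at the two ends of the path at B3LYP-D3(BJ)/def2-SVP in the gas phase. With the dispersion term left out, I have a -30.1 kcal/mol reaction energy in electronic energy between the minima at the two ends of the path at B3LYP/def2-SVP//B3LYP-D3(BJ)/def2-SVP in the gas phase. The third single point yields a -38.0 kcal/mol reaction energy in electronic energy between the minima at the two ends of the path at M06-2X/def2-TZVP//B3LYP-D3(BJ)/def2-SVP in the gas phase.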